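At the reactant end of the path stand two molecules, written here with labels on the reacting atoms, beside the product that they give: `C=CC[N+:6](=[CH2:9])[O-:5].CN(C)C(=O)[C:1]#[CH:4]>>C=CC[N:6]1[CH2:9][CH:4]=[C:1](C(=O)N(C)C)[O:5]1`. As drawn, from left to right, this step is a 1,3-dipolar cycloaddition of a nitrone to an alkyne.

In the nitrone, N6 carries the allyl group, the oxygen O5 and a double bond to the methylene carbon C9. N6 has a formal positive charge and O5 a formal negative one. In the alkyne, C1 and C4 share the triple bond; C1 bears the dimethylamide group and C4 is the terminal carbon with its hydrogen. The labels say which atom goes to which: C9 binds C4, and O5 binds C1. Two bonds form, C9-C4 and O5-C1, and a ring of five atoms closes: N6, C9, C4, C1 and O5. C9-N6 drops to a single bond, and C4-C1 drops to a double bond. The product carries no formal charge, and the double bond of the allyl group stays as drawn.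

Here the level is B3LYP-D3(BJ)/def2-SVP in the gas phase, energies are told in electronic energy and a barrier is measured from the complex of the two partners, save where something else is named. The bond orders are of Wiberg's kind, in the IAO basis and the charges are IAO charges.

The atoms to look at are C9 facing C4 and O5 facing C1: 1% into the stretch of the path in which the bonds change, the electronic energy at B3LYP-D3(BJ)/def2-SVP in the gas phase stands at 4.2 kcal/mol above the complex of the two partners; C9-C4 is 2.64 Å long (bond order 0.07), O5-C1 is 2.57 Å long (0.05).

Where does the transition state lie? The transition state is reached at 36% of the stretch of the path in which the bonds change.

How high does it stand? The calculation finds an 11.8 kcal/mol barrier in electronic energy above the complex of the two partners at B3LYP-D3(BJ)/def2-SVP in the gas phase. Beside it stands a 15.9 kcal/mol barrier in electronic energy above the complex of the two partners at ωB97M-V/def2-TZVP//B3LYP-D3(BJ)/def2-SVP in the gas phase.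

How far have the bond changes come at that point? Judged by how far the bond changes have come at the transition state, 31% on average (under 40% early, over 60% late), the transition state is early; the per cent of the stretch says where it lies on the way, which is another measure.

Which of the two new bonds has come further at the transition state? At the transition state, O5-C1 is less advanced than C9-C4.

Do the two new bonds change together or one after the other? Along the path O5-C1 lags behind C9-C4.

Where on the stretch does each new bond reach the midpoint of its change? C9-C4 has made half of its change by 42% of the stretch of the path in which the bonds change, and O5-C1 has made half of its change by 64% of that stretch.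

The atoms to look at now are the same two pairs, C9 with C4 and O5 with C1: 97% into the stretch of the path in which the bonds change, the electronic energy at B3LYP-D3(BJ)/def2-SVP in the gas phase stands at 30.6 kcal/mol below the complex of the two partners; C9-C4 is 1.54 Å long (bond order 0.98), O5-C1 is 1.48 Å long (0.94).

The point at 97% of that stretch is not the path's end: its energy stands 10.5 kcal/mol above the minimum at the product end of the path. The calculation gives a -41.1 kcal/mol reaction energy in electronic energy between the minima at the two ends of the path at B3LYP-D3(BJ)/def2-SVP in the gas phase.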